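Here is today's step, as drawn: `F[C:5]([CH:3]=[CH2:9])=[CH2:8].C/[N:2]=[CH:1]/C1CC1>>C[N:2]1[CH2:9][CH:3]=[C:5](F)[CH2:8][C@H:1]1C1CC1`.

At first sight the forecaster thought that the carbon-nitrogen double bond would be a sluggish dienophile. It reasoned that nothing would activate that bond, since the nitrogen carried only a methyl group and the carbon only a cyclopropyl group. The forecaster judged that the fluorine would perturb the diene only mildly. With neither molecule strongly activated, the forecaster concluded that the barrier would have to pay for that lack of help.

And the two contacts, how long should they be at the saddle point? The forecaster reasoned that the fluorine on C5 would push electron density onto C8. It concluded that C8 would be the nucleophilic end of the diene and that C1 would be the electrophilic end of the dienophile. The forecaster expected a tight contact at C8-C1. It thought that the nitrogen lone pair and the lack of polarising groups would keep C9-N2 long. The forecaster pictured both new bonds as partly made at the saddle point, and it judged that this would make the transition state central.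

Now read the drawing again before you touch a number. C8-C1 forms and C9-N2 forms, and these two new bonds close a six-membered ring. C5-C3 rises to a double bond. C8-C5 drops to a single bond, C3-C9 drops to a single bond, and C1-N2 drops to a single bond.

The step drawn here, read from left to right, is a hetero-Diels-Alder reaction of a diene with a heterodienophile.

Partner A is `[CH2:9]=[CH:3][C:5](=[CH2:8])F`, which bears C3, C5, C8 and C9, and partner B is `C/[N:2]=[CH:1]/C1CC1`, which bears C1 and N2.

What does the computed path look like? The path runs in one stage.

So go to the saddle point and put a ruler on the two contacts. The optimised structure has C8-C1 measuring 2.31 Å at the transition state. The forecast of 2.15 Å for C8-C1 was 0.16 Å too short. The path carries this bond on to C8-C1 measuring 1.55 Å at the product end of the path.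

Turn to the other contact, where the computed saddle point has C9-N2 measuring 1.94 Å at the transition state. The forecast of 2.45 Å for C9-N2 was 0.51 Å too long. At the close of the path you find C9-N2 measuring 1.46 Å at the product end of the path.

Lengths are one ruler, and bond orders are another. Charges are IAO charges and bond orders are Wiberg bond orders in the IAO basis, at B3LYP-D3(BJ)/def2-SVP. How far have the new bonds come? At the saddle point you find a bond order of 0.33 for C8-C1 at the transition state beside a bond order of 0.50 for C9-N2. Inside the diene frame the same structure holds a bond order of 1.37 for C5-C3, a bond order of 1.44 for C8-C5 and a bond order of 1.39 for C3-C9. The bond of the dienophile stands at a bond order of 1.50 for C1-N2. C8-C1 has covered 34% of the way to its product bond order, and C9-N2 has covered 49% of the way to its product bond order. The structure also carries a synchronicity of 0.81 at the transition state. The two forming bonds have made 41% of their change in bond order on average at the transition state. As for where the saddle point lies on the path, the blind forecast that the transition state would be central holds: the saddle point is central.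

Which way does charge go between the two molecules? Partner A has taken up 0.08 e of charge at the transition state, and partner B has given up 0.08 e of charge at the transition state. And how do the frontier orbitals stand? The gap from the HOMO of partner A to the LUMO of partner B at B3LYP-D3(BJ)/def2-SVP, 6.7 eV, is larger than the gap from the HOMO of partner B to the LUMO of partner A at B3LYP-D3(BJ)/def2-SVP, 5.4 eV.

Now you are ready for the energies. The level is PBE0-D3(BJ)/def2-SVP//B3LYP-D3(BJ)/def2-SVP in the gas phase, the energies are given in electronic energy and a barrier is counted from the separated molecules, unless something else is named. This step's numbers are for its endo transition state, which lies above the exo one. Start with the balance of the whole step, which comes to a -41.9 kcal/mol reaction energy between the separate, relaxed molecules of the two sides, in electronic energy at PBE0-D3(BJ)/def2-SVP//B3LYP-D3(BJ)/def2-SVP in the gas phase.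

What does it cost to bend the two molecules into their saddle-point shapes, and what comes back once they touch? The 27.7 kcal/mol of electronic energy to distort partner A, the 8.8 kcal/mol of electronic energy to distort partner B and the electronic interaction energy of -16.3 kcal/mol between them add up to the barrier of 20.2 kcal/mol in electronic energy above the separated molecules at B3LYP-D3(BJ)/def2-SVP in the gas phase.

Last comes the height of the barrier itself, read across the methods you have in front of you. Level after level on the same structures (the saddle point and the minima on both sides, from B3LYP-D3(BJ)/def2-SVP), the barrier in electronic energy above the separated molecules in the gas phase reads 20.2 kcal/mol at B3LYP-D3(BJ)/def2-SVP, 21.0 kcal/mol at B3LYP-D3(BJ)/6-31G(d), 24.9 kcal/mol at B3LYP-D3(BJ)/def2-TZVP, 26.0 kcal/mol at ωB97M-V/def2-TZVP and 17.7 kcal/mol at PBE0-D3(BJ)/def2-SVP. The blind forecast of 26.0 kcal/mol for the barrier in electronic energy above the separated molecules at PBE0-D3(BJ)/def2-SVP//B3LYP-D3(BJ)/def2-SVP in the gas phase was 8.3 kcal/mol too high. PBE0-D3(BJ)/def2-SVP puts this step's reaction energy too low: on the same geometries ωB97M-V/def2-TZVP gives -33.0 kcal/mol.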